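A: Read the reactant `C[C:6]1=N[CH:2]1[CH:8](C)[NH:7]O` as drawn. C6 is the imine carbon of a three-membered ring and bears a methyl group. C2 is the saturated ring carbon, bonded to C6, to the ring nitrogen and to C8. C8 carries a methyl group and N7, and N7 carries a hydrogen and a hydroxyl group.

B: And the product?

A: In the product `C/[C:6](=N/[CH:2]=[CH:8]\C)[NH:7]O` the ring is gone. N7 sits on C6 with its hydroxyl group, C6 keeps its double bond to the former ring nitrogen, and that nitrogen is bonded to C2.

B: Which bonds change, then?

A: C6-C2 breaks. N7-C8 breaks. N7-C6 forms. C2-C8 rises to a double bond. The four reacting atoms, N7, C6, C2 and C8, form a ring of four at the transition state.

B: What would one say from the structures alone, with no numbers?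

A: The forecaster reasoned that a four-centre exchange should be costly. It reasoned that the small ring in the reactant and the conjugated product would make the step release energy, so the barrier should be moderated. The forecaster judged the ring bond C6-C2 to be the weakest link, and it thought that the growing double bond between C2 and C8 would push electrons toward its rupture. The forecaster thought that the hydroxyl group would keep N7 a weak nucleophile (probably a mistake, as a hydroxylamine nitrogen is usually a good nucleophile), so the loss of N7-C8 was expected to come second. It therefore expected C6-C2 to be strongly stretched at the saddle point and N7-C8 to be stretched by a smaller amount.

B: How long are the three bonds at the saddle point?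

A: The calculation gives 1.55 Å for C6-C2 and 2.20 Å for N7-C8 and 1.60 Å for N7-C6 at the transition state.

B: Set that against the two lengths that were put forward.

A: On the ring bond: the forecast of 2.10 Å for C6-C2 was 0.55 Å too long. On the bond from nitrogen to C8: the forecast of 1.85 Å for N7-C8 was 0.35 Å too short.

B: Lengths of different kinds of bond are awkward to weigh against each other. Is there a common measure?

A: Bond orders; by bond order is meant the Wiberg bond order in the IAO basis, by charge the IAO charge, at B3LYP-D3(BJ)/def2-SVP on the data set's geometries. The calculation gives a C6-C2 bond order of 0.74 at the transition state and an N7-C8 bond order of 0.31. For the new bond it gives an N7-C6 bond order of 0.79.

B: How far has each come, as a share of its own change?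

A: On the two breaking bonds: C6-C2 has made 24% of its change in bond order, and N7-C8 has made 70% of its change in bond order. On the forming bond: N7-C6 has made 70% of its change in bond order.

B: So what of the ranking of the two breaking bonds?

A: On these two bonds: the blind forecast that C6-C2 would be further along than N7-C8 at the transition state does not hold: at the transition state, N7-C8 is further along than C6-C2.

B: And the nitrogen's two contacts?

A: At the transition state, N7-C6 and N7-C8 are about equally far along.

B: What about C2-C8, which must take up the double bond?

A: The calculation gives a C2-C8 bond order of 1.19 at the transition state.

B: Does charge pile up on any of the four atoms?

A: The calculation finds a charge of 0.27 e on C6 and a charge of -0.22 e on N7. On the other two atoms it finds a charge of 0.06 e on C8 and a charge of -0.09 e on C2.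

B: Where does the saddle point stand between the two sides?

A: Averaged over the bonds, the three forming and breaking bonds have made 54% of their change in bond order on average, and the transition state is central.

B: Now the energies. Give the conventions before any value.

A: For what comes next, energies are given in electronic energy at B3LYP-D3/TZVP in the gas phase, unless something else is named, and a barrier is counted from the reactant as the data set optimised it on its own. The RGD1 data set gives the energies, at B3LYP-D3/TZVP; ours, on the set's geometries, are the bond orders and charges, at B3LYP-D3(BJ)/def2-SVP; the set assigned the saddle point to this reaction with a trained classifier, and it reports no path followed from it at a DFT level. The data set lists this step in the opposite direction: the side told here as the reactant is the one that it lists as the product, and the barrier told here is counted from the data set's own energies of the saddle point and of that side.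

B: How high is the barrier?

A: The calculation gives a barrier in electronic energy at B3LYP-D3/TZVP in the gas phase (above the reactant as the data set optimised it on its own) that comes to 70.2 kcal/mol.

B: And the estimate made from the structures?

A: On the barrier: the blind forecast of 36.0 kcal/mol for the barrier in electronic energy at B3LYP-D3/TZVP in the gas phase (above the reactant as the data set optimised it on its own) was 34.2 kcal/mol too low.

B: How do the two sides compare?

A: The calculation gives a reaction energy in electronic energy at B3LYP-D3/TZVP in the gas phase (between the molecules of the two sides, each as the data set optimised it on its own) that comes to -24.0 kcal/mol.

B: And the way back?

A: For the back reaction the calculation gives a reverse barrier in electronic energy at B3LYP-D3/TZVP in the gas phase (above the product as the data set optimised it on its own) that comes to 94.2 kcal/mol.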